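I start from the drawing of the methyl member: `C[C:9]#[N+:8][O-:3].COC[C:7]#[CH:5]>>COC[c:7]1[o:3][n:8][c:9](C)[cH:5]1`. On the left stands a nitrile oxide, `C[C:9]#[N+:8][O-:3]`. A methyl group sits on C9. C9 is bonded to N8, and N8 carries O3. The other partner is the alkyne `COC[C:7]#[CH:5]`, and it is the same in all six members. Its terminal carbon C5 carries one hydrogen. Its inner carbon C7 carries the methoxymethyl group. That is the whole cast.

Now the connections. C9 meets C5, and O3 meets C7. Two bonds form, C9-C5 and O3-C7. I follow the atoms around: C9, N8, O3, C7, C5, and back to C9. At the transition state these reacting atoms form a ring of five atoms. The drawn product is `COCc1cc(C)no1`. Every atom of both partners ends up in it. All six members share this plan.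

What differs, then? One thing: the group on C9. It stands directly on a reacting atom, the one that bonds to C5. N8 lies between C9 and O3. I write out the other five partners: `CCC#[N+][O-]`, `[O-][N+]#CC1CC1`, `C=CC#[N+][O-]`, `[O-][N+]#Cc1ccccc1F` and `[O-][N+]#CC(F)(F)F`.

I sort them by the atom bonded to C9. In the methyl, ethyl and cyclopropyl members, that atom is a saturated carbon bearing hydrogen. In the cyclopropyl member, it also belongs to a ring of three carbons. In the vinyl member, it is a carbon of a double bond. In the 2-fluorophenyl member, it is a carbon of a six-membered ring, with fluorine on the neighbouring ring carbon. In the trifluoromethyl member, it is a saturated carbon bearing three fluorines. That gives me three groups.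

Two questions are open. How high is the barrier for each member? And what else shifts from one member to the next?

I need a common footing for the energies. The setting, unless another is named: electronic energy, ωB97M-V/def2-TZVP//B3LYP-D3(BJ)/def2-SVP, the gas phase, with a barrier measured from the separated molecules. I take the members in pairs, beginning with the drawing I started from. The barrier in electronic energy above the separated molecules at ωB97M-V/def2-TZVP//B3LYP-D3(BJ)/def2-SVP in the gas phase for the methyl member, 13.3 kcal/mol, and that for the 2-fluorophenyl member, 13.0 kcal/mol, are about the same. Next come two members with saturated carbon on C9. The barrier in electronic energy above the separated molecules at ωB97M-V/def2-TZVP//B3LYP-D3(BJ)/def2-SVP in the gas phase for the ethyl member, 12.9 kcal/mol, and that for the cyclopropyl member, 12.1 kcal/mol, are about the same. Then I set the remaining two side by side. The barrier in electronic energy above the separated molecules at ωB97M-V/def2-TZVP//B3LYP-D3(BJ)/def2-SVP in the gas phase for the vinyl member, 13.8 kcal/mol, is higher than that for the trifluoromethyl member, 11.1 kcal/mol. All six barriers lie within a range of 2.7 kcal/mol between the lowest and the highest value of the barrier in electronic energy above the separated molecules at ωB97M-V/def2-TZVP//B3LYP-D3(BJ)/def2-SVP in the gas phase in the series.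

Now I turn to the saddle point itself. I fix the terms for it. The bond orders are of Wiberg's kind, in the IAO basis and the charges are IAO charges, at B3LYP-D3(BJ)/def2-SVP. Where on the path does it lie? The transition state is early in all six members.

Next I ask about the two distances, still in the same pairs. The optimised structures have 2.20 Å for C9-C5 and 2.39 Å for O3-C7 at the transition state of the methyl member, 2.20 Å for C9-C5 and 2.37 Å for O3-C7 at the transition state of the 2-fluorophenyl member and 2.20 Å for C9-C5 and 2.39 Å for O3-C7 at the transition state of the ethyl member. The other three have 2.20 Å for C9-C5 and 2.38 Å for O3-C7 at the transition state of the cyclopropyl member, 2.20 Å for C9-C5 and 2.41 Å for O3-C7 at the transition state of the vinyl member and 2.20 Å for C9-C5 and 2.50 Å for O3-C7 at the transition state of the trifluoromethyl member.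

Charges come next, one atom at a time. What does O3 carry as it meets C7? In rising order of the charge on O3 at the transition state: the cyclopropyl member, -0.34 e, and the ethyl member, -0.34 e, and the methyl member, -0.34 e, about the same; the 2-fluorophenyl member, -0.31 e, and the vinyl member, -0.31 e, about the same; the trifluoromethyl member, -0.28 e. And what does C9 carry, the atom that holds the varied group? In rising order of the charge on C9 at the transition state: the trifluoromethyl member, -0.04 e; the cyclopropyl member, 0.03 e, and the 2-fluorophenyl member, 0.04 e, and the ethyl member, 0.04 e, and the vinyl member, 0.04 e, and the methyl member, 0.05 e, about the same.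

One quantity remains. How much energy lies between the two sides of the drawing? I go back to where I started and find a reaction energy for the methyl member of -85.4 kcal/mol in electronic energy between the separate, relaxed molecules of the two sides at ωB97M-V/def2-TZVP//B3LYP-D3(BJ)/def2-SVP in the gas phase. Beside it stands a reaction energy for the trifluoromethyl member of -92.6 kcal/mol in electronic energy between the separate, relaxed molecules of the two sides at ωB97M-V/def2-TZVP//B3LYP-D3(BJ)/def2-SVP in the gas phase.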